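In `C/[N+:3]([CH2-:6])=[CH:1]\C#N.C/[CH:2]=[CH:7]/C=O>>C[N:3]1[CH2:6][C@@H:2](C)[C@H:7](C=O)[C@H:1]1C#N`, a cyano group sits on C1, a methyl group on N3, a methyl group on C2 and an aldehyde group on C7, and C6 carries two hydrogens. The step drawn here, read from left to right, is a 1,3-dipolar cycloaddition of an azomethine ylide to an alkene. The ylide is the chain of C6, N3 and C1. Its middle atom, N3, bears a formal positive charge, its methyl group and a double bond to C1. C6 is a methylene end with a formal negative charge, joined to N3 by a bond drawn single. C1 bears one hydrogen and the cyano group, and across the double bond to N3 that cyano group stands on the same side as the methyl group of N3. The alkene partner is an aldehyde with a carbon-carbon double bond between C7 and C2. C2 bears one hydrogen and the methyl group, C7 bears one hydrogen and the aldehyde group, and these two groups stand trans across the double bond. Two bonds form in this step: C1-C7 joins the cyano-bearing end of the ylide to the aldehyde-bearing carbon of the alkene, and C6-C2 joins the methylene end to the methyl-bearing carbon. C7-C2 and N3-C1 each drop to a single bond. The transition state of the step is exo, with the aldehyde's carbonyl group s-cis to the reacting C7-C2 double bond. The product `C[C@@H:2]1[CH2:6][N:3](C)[C@H:1](C#N)[C@H:7]1C=O` is a neutral five-membered ring of N3, C6, C2, C7 and C1, in which C1, C2 and C7 are stereocentres, each drawn with a defined configuration. Counted from the complex of the two partners: electronic energies, gas phase, geometries from B3LYP-D3(BJ)/def2-SVP throughout. The barriers here count from the complex to which the two molecules first bind: at B3LYP-D3(BJ)/def2-SVP it lies 8.8 kcal/mol below them, and from them the barrier would read -6.5 kcal/mol, a negative number. Keep basis-set superposition in mind: with a double-zeta basis, partners that sit close use each other's basis functions, so the complex and the saddle point both come out a few kcal/mol too low relative to the separated molecules. The barrier of this step: 2.3 kcal/mol at B3LYP-D3(BJ)/def2-SVP; 4.9 kcal/mol at ωB97M-V/def2-TZVP; the move, +2.6 kcal/mol. The class's own record, 308 steps computed alike: a median move of +1.5 kcal/mol, eight of ten from +0.4 kcal/mol to +2.5 kcal/mol: this step lies over the upper end of that span. What to allow for on a next step of this class computed alike: 1.1 kcal/mol around the barrier at B3LYP-D3(BJ)/def2-SVP with the class's median added, as in eight of ten or more of these steps. On this step itself 2.3 kcal/mol with the median added gives 3.8 kcal/mol, 1.1 kcal/mol from the 4.9 kcal/mol at ωB97M-V/def2-TZVP: within that allowance; the allowance is the longer of the span's two sides, so a step beyond the span's nearer end can still lie within the allowance; without the median added the miss is 2.6 kcal/mol; this step is one of the 308 steps counted.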